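`C[N+:3]([C-:8](c1ccccc1F)[CH:5]=[CH2:6])=[CH2:7]`

The two reactions differ in one group only: the substituent on C8 is the 2-fluorophenyl group in one member and the cyclopentyl group in the other. The 2-fluorophenyl member is drawn as `C[N+:3]([C-:8](c1ccccc1F)[CH:5]=[CH2:6])=[CH2:7]>>C[N:3]1[C:8](c2ccccc2F)=[CH:5][CH2:6][CH2:7]1`, and the cyclopentyl member as `C[N+:3]([C-:8](C1CCCC1)[CH:5]=[CH2:6])=[CH2:7]>>C[N:3]1[C:8](C2CCCC2)=[CH:5][CH2:6][CH2:7]1`. In each reactant, N3 carries a methyl group and a formal positive charge. It is double-bonded to the methylene carbon C7 and single-bonded to C8, which carries the formal negative charge. C8 also holds the vinyl unit made up of C5 and C6. In the drawn products, the open chain has closed to a five-membered ring containing one nitrogen. The new bond is C7-C6, and it closes the ring. C8-C5 rises to a double bond. N3-C7 drops to a single bond, and C5-C6 drops to a single bond. The varied group therefore sits directly on a reacting atom: C8 is one end of C8-C5. It is not an end of the new bond, and C5 separates C8 from C6.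

What does a change at this position do? How high is the barrier in each member? Does the change on C8 reach the new bond at the other end of the chain? What charge sits on C7 at each transition state, and where does each step end?

Energies are given in electronic energy at ωB97M-V/def2-TZVP//B3LYP-D3(BJ)/def2-SVP in the gas phase, unless something else is named, and a barrier is counted from the reactant at its lowest located minimum. For the barrier itself, from the 2-fluorophenyl member to the cyclopentyl member the barrier in electronic energy above the reactant at its lowest located minimum at ωB97M-V/def2-TZVP//B3LYP-D3(BJ)/def2-SVP in the gas phase goes down by 2.3 kcal/mol, from 10.6 kcal/mol to 8.3 kcal/mol.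

Next comes the transition state of each member. The charges are IAO charges and the bond orders are of Wiberg's kind, in the IAO basis, at B3LYP-D3(BJ)/def2-SVP. Along the path, the transition state is early in both members. The bond to ask about next is C7-C6, the one new bond, with C6 as its end on the vinyl side. The two members are about the same in the share of its change in bond order that C7-C6 has made and the charge on C6, all at the transition state. The other end of that bond is C7, the methylene carbon on N3. What charge does C7 carry in each transition state? In the calculation, the charge on C7 at the transition state of the 2-fluorophenyl member, -0.24 e, is more positive than that at the transition state of the cyclopentyl member, -0.28 e.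

Now the end of the step, where each chain has closed to the ring of the drawn product. The reaction energy in electronic energy between the separate, relaxed molecules of the two sides at ωB97M-V/def2-TZVP//B3LYP-D3(BJ)/def2-SVP in the gas phase for the 2-fluorophenyl member, -44.7 kcal/mol, is higher than that for the cyclopentyl member, -48.8 kcal/mol. The barrier in electronic energy above the reactant at its lowest located minimum at B3LYP-D3(BJ)/def2-SVP in the gas phase for the cyclopentyl member, 10.4 kcal/mol, is lower than that for the 2-fluorophenyl member, 12.0 kcal/mol.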